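One group separates the two structures: the hydroxy member `C[C:5](C)=[CH:8]O` carries a hydroxy group on C8, and the amino member `C[C:5](C)=[CH:8]N` carries an amino group on that same atom. The partner in both is `N=[C:1]=[O:7]`. C5-C1 and C8-O7 form, C5-C8 drops to a single bond and C1-O7 drops to a single bond, closing a ring of four atoms as in `[H]/N=C1/O[C@@H](O)C1(C)C`. The changed group therefore sits directly on an atom that gains a bond.

What has to be known? How high does the barrier stand in each member, what differs between the two transition states, and where does each step end? Energies need a convention first: unless something else is named, an energy here is an electronic energy at ωB97M-V/def2-TZVP on geometries from B3LYP-D3(BJ)/def2-SVP in the gas phase, and a barrier is counted from the complex of the two partners. In the calculation, from the amino member to the hydroxy member the barrier in electronic energy above the complex of the two partners at ωB97M-V/def2-TZVP//B3LYP-D3(BJ)/def2-SVP in the gas phase goes up by 11.9 kcal/mol, from 33.9 kcal/mol to 45.8 kcal/mol.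

A barrier alone leaves the transition states unseen, and each has to be inspected in turn. In both members, the reacting atoms form a ring of four atoms. The bond to check at the outset is the one that touches the changed group: how long is C8-O7 at each saddle point? In the optimised structures, C8-O7 at the transition state of the hydroxy member, 2.18 Å, is shorter than that bond at the transition state of the amino member, 2.31 Å. The same check belongs to the other new bond. Here, C5-C1 at the transition state of the amino member, 1.72 Å, is shorter than that bond at the transition state of the hydroxy member, 1.77 Å.

A length is one measure of a bond, and a sceptic asks for a second, with its definition: the bond orders are of Wiberg's kind, in the IAO basis, at B3LYP-D3(BJ)/def2-SVP. How far have the forming bonds come? For this pair, the mean share of their change in bond order that the two forming bonds have made at the transition state of the amino member, 41%, and that at the transition state of the hydroxy member, 40%, are about the same. Which bond is further along within each member? The computed structures answer separately: at the transition state of the amino member, C8-O7 is less advanced than C5-C1, and at the transition state of the hydroxy member, C8-O7 is less advanced than C5-C1. How evenly do the two bonds change? On that measure, the synchronicity at the transition state of the hydroxy member, 0.44, is larger than that at the transition state of the amino member, 0.28. Where does each saddle point sit on its path? The calculation places it plainly: the transition state is central in both members.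

One question about the end of the step remains open. Comparing the two products with their starting complexes, the reaction energy in electronic energy between the minima at the two ends of the path at ωB97M-V/def2-TZVP//B3LYP-D3(BJ)/def2-SVP in the gas phase for the amino member, 2.9 kcal/mol, and that for the hydroxy member, 2.8 kcal/mol, are about the same.

Does the C8-O7 distance at the transition state go along with the barrier here?

In this pair the lower barrier in electronic energy above the complex of the two partners at ωB97M-V/def2-TZVP//B3LYP-D3(BJ)/def2-SVP in the gas phase goes with the longer C8-O7 distance at the transition state.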